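Question: which bonds change when this molecule splits in two, and how far is the barrier of the step corrected?

As drawn, the reaction `C[N+:8](C)(C)[N-:3][C:4](=[O:7])[c:2]1cccc(F)c1>>C[N:8](C)C.Fc1ccc[c:2]([N:3]=[C:4]=[O:7])c1` starts from a nitrogen, N8, that bears three methyl groups and a positive formal charge and is bonded to N3, which bears the negative formal charge and the acyl group. As drawn, from left to right, this step is a Curtius-type rearrangement of an N-acyl aminimide, the carbon group passing from the acyl carbon to nitrogen as the tertiary amine leaves.

The reactant is a single molecule, neutral overall. N3 holds two bonds, one to N8 and one to the carbonyl carbon C4, and it carries no hydrogen. C4 is double-bonded to O7 and singly bonded to N3 and to C2. C2 is a carbon of a benzene ring that bears a fluorine meta to it. Two bonds break in the step, N3-N8 and C2-C4, and one bond forms, C2-N3. The loss of N3-N8 frees trimethylamine, in which N8 is neutral. The second product is meta-fluorophenyl isocyanate. New in it are the aryl group on N3, held by C2-N3, and C4-N3, which rises to a double bond. C4 now bears N3 and O7 alone, and N3 has no formal charge.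

Harmonic frequencies, geometries and energies all come from B3LYP-D3(BJ)/def2-SVP; an ideal gas, 1 atm, 298.15 K; both barriers are heights above the reactant at its lowest located minimum; throughout this class one molecule passes through the saddle point. To reach a free energy of activation the electronic barrier is corrected for zero-point energy, for thermal enthalpy and, through minus the temperature times its change, for entropy. This step's barrier goes from 35.9 kcal/mol in electronic energy to 30.2 kcal/mol in free energy: by -5.7 kcal/mol. The median of the corrections over 33 counted steps of this class is -5.8 kcal/mol; between -6.1 kcal/mol and -5.3 kcal/mol lie four of five; the step told here lies inside that range. Expect a further step's barrier in free energy to be its electronic barrier less 5.8 kcal/mol, with a margin of 0.5 kcal/mol, as in at least four of five counted steps of the class. Checked on this step itself: 30.1 kcal/mol from the rule, 30.2 kcal/mol from the calculation, a distance of 0.1 kcal/mol, inside the margin.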